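An amino group and a carbonate oxygen sit on the same ring carbon in the step `CC1(C)[CH2:8][C:4]1(N)[O:6][C:7](=O)O>>CC(C)([CH2:8][C:7](=O)O)[C:4](N)=[O:6]`. What changes in this step is this: a carbon-carbon bond forms, a carbon-carbon bond breaks, a carbon-oxygen bond breaks and a carbon-oxygen single bond becomes a double bond; the class of this step holds steps that start from one molecule, taken from two public data sets and computed anew, that share one pattern of such changes with it. Membership goes by the changing bonds and by which of them share an atom, not by what else the molecule bears; the largest member has 10 non-hydrogen atoms. The reactant is built on a three-membered carbon ring. C4 is one ring atom and bears the amino group and O6. C8 is the ring methylene, with two hydrogens, bonded to C4 and to the third ring atom. That third atom is a quaternary carbon with two methyl groups, and it is also bonded to C4. O6 links C4 to C7, and C7 bears a doubly bonded oxygen and a hydroxyl group: the substituent on C4 is a monoester of carbonic acid, attached through O6. C7 and C8 share no bond as drawn, and the route between them over the reacting atoms runs through O6 and C4. C4-C8 breaks, and the three-membered ring opens. C7-O6 breaks in the same step. C8-C7 forms, and C7 is then bound to the methylene carbon. C4-O6 rises to a double bond. At the saddle point C4, O6, C7 and C8 form a ring of four atoms. The product is an open chain with two new arms on the quaternary carbon: a primary amide, where C4 bears the amino group and the doubly bonded O6, and a methylene arm, where C8 bears the carboxylic acid carbon C7. Both barriers are electronic energies in the gas phase, counted from the minimum at the reactant end of the path, on geometries from B3LYP-D3(BJ)/def2-SVP. At M06-2X/def2-TZVP this step's barrier is 57.8 kcal/mol, at ωB97M-V/def2-TZVP 56.0 kcal/mol: a move by -1.8 kcal/mol. Among the 107 steps of its class computed alike the median move is -1.2 kcal/mol; between -2.2 kcal/mol and 0.0 kcal/mol lie eight of ten: this step lies inside that span. The barrier at ωB97M-V/def2-TZVP of a next step computed alike is estimated by its barrier at M06-2X/def2-TZVP with the class's median added, give or take 1.2 kcal/mol: it held in eight of ten or more of these steps. Taken as it is, this step's barrier at M06-2X/def2-TZVP misses the one at ωB97M-V/def2-TZVP by 1.8 kcal/mol; with the median added it reads 56.6 kcal/mol and misses by 0.6 kcal/mol: within the allowance. This step belongs to the 107 steps counted.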